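`O=[S:5]1(=O)[CH2:4][CH:3]=[C:8](F)[CH2:6]1>>O=[S:5]=O.F[C:8]([CH:3]=[CH2:4])=[CH2:6]`

`O=[S:5]1(=O)[CH2:4][CH:3]=[CH:8][CH2:6]1>>O=[S:5]=O.[CH2:4]=[CH:3][CH:8]=[CH2:6]`

The two reactions drawn here belong to one class: read from left to right, each is a cheletropic loss of sulfur dioxide from a 3-sulfolene to a diene.

Same in both: the skeleton. In the fluoro member and the hydrogen member alike, the reactant is a five-membered ring of S5, C4, C3, C8 and C6, with two oxygens on S5 and the ring's double bond between C3 and C8. The bonds that break are also shared: C4-S5 and C6-S5, the two ring bonds at sulfur, and no bond forms in their place. C4-C3 rises to a double bond, C8-C6 rises to a double bond, and C3-C8 drops to a single bond. The one change is the group on C8: fluorine in the fluoro member, hydrogen in the hydrogen member. C8 has no bond to sulfur; it stands next to C6, which loses one. Products: sulfur dioxide in both, plus a four-carbon diene, carrying fluorine on C8 in the fluoro member and hydrogen there in the hydrogen member.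

Every barrier below is an electronic energy at B3LYP-D3(BJ)/def2-SVP; a gap is called only where it is larger than 1.0 kcal/mol; the two barriers have the same kind of zero: the reactant at its lowest located minimum; both media use one set of geometries, optimised in the gas phase. The barriers in the gas phase are 18.7 kcal/mol for the fluoro member and 19.3 kcal/mol for the hydrogen member, a gap of 0.6 kcal/mol: too close to call. In a conductor-like polarizable continuum model of acetonitrile one finds a barrier of 19.4 kcal/mol for the fluoro member and of 21.0 kcal/mol for the hydrogen member; the gap is 1.6 kcal/mol, and the lower barrier is the fluoro member's. The fluoro member's barrier moves by +0.7 kcal/mol from the gas phase to the conductor-like model of acetonitrile, the hydrogen member's by +1.7 kcal/mol; taken as the hydrogen member's barrier less the fluoro member's, the gap is +0.6 kcal/mol in the gas phase and +1.6 kcal/mol in the conductor-like model of acetonitrile, a move of 1.0 kcal/mol. With 397 pairs of 293 reactions of this class counted, by size, the median move is 0.9 kcal/mol for a barrier and 0.7 kcal/mol for a gap, and eight gaps of ten move by 1.5 kcal/mol or less; of the 225 pairs whose gap is called in the gas phase, the order in the conductor-like model of acetonitrile is the same in 173, the reverse in 1 and too close to call in 51; this pair is one of those counted. As for a further pair of this class, the gap in the gas phase stands for the gap in the conductor-like model of acetonitrile, give or take 1.5 kcal/mol in eight cases of ten; a single barrier moves further, though by less than twice as much: 0.9 kcal/mol in the median against 0.7 kcal/mol; how true the continuum model is lies outside these numbers. For this pair the gap's move is 1.0 kcal/mol: within the 1.5 kcal/mol that covers eight cases of ten; too close to call in the gas phase, the pair's order is called in the conductor-like model of acetonitrile: the fluoro member has the lower barrier.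

How often such an estimate holds was counted on some computed cases of the class; for further cases it may hold less often.

Outside that comparison, on the same geometries, the more reliable ωB97M-V/def2-TZVP gives gas-phase barriers of 32.9 kcal/mol for the fluoro member and 33.4 kcal/mol for the hydrogen member.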